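The step is drawn as `C[Se@@:1](=[O:9])[CH2:4][CH2:7]c1ccc(OC(F)(F)F)cc1>>C[Se:1][OH:9].FC(F)(F)Oc1ccc([CH:7]=[CH2:4])cc1`. As drawn, from left to right, this step is a selenoxide syn elimination. In the reactant, `C[Se@@:1](=[O:9])[CH2:4][CH2:7]c1ccc(OC(F)(F)F)cc1`, Se1 carries three groups as drawn: a methyl group, O9 by a double bond, and the methylene carbon C4. The configuration at Se1 is drawn as defined, and the drawing puts a formal charge on no atom. C4 is joined to a second methylene carbon, C7, which holds H7, one further hydrogen and a benzene ring. That ring has six carbons and bears a trifluoromethoxy group para to the carbon joined to C7. Three fluorines are bonded to the carbon of that group, and its oxygen links this carbon to the ring. One molecule enters and two leave. H7 passes from C7 to O9: H7-C7 breaks and H7-O9 forms. C4-Se1 breaks as well, and this parts the selenium fragment from the two-carbon chain. In the first product, `C[Se:1][OH:9]`, Se1 bears the methyl group and O9, and O9 bears the former H7; the link between Se1 and O9, double in the reactant, is drawn single here. The second product is `[CH2:4]=[CH:7]c1ccc(OC(F)(F)F)cc1`. In it C7-C4 rises to a double bond. C4 is now a terminal methylene carbon, and C7 holds one hydrogen and the ring. Each barrier stands above the reactant at its lowest located minimum; the level is B3LYP-D3(BJ)/def2-SVP throughout, and the kind of energy is electronic; a solvent model enters by single points alone, on the geometries optimised in the gas phase. From the gas phase to a conductor-like polarizable continuum model of toluene this step's barrier goes from 18.3 kcal/mol to 18.9 kcal/mol: a change of +0.6 kcal/mol. Taking the 134 counted steps of the class together, the barrier shifts by a median of +1.1 kcal/mol, in eight of ten steps by +0.4 kcal/mol to +1.5 kcal/mol; this step, itself counted, lies within that span. With a further step of the class in view, to get the barrier in the conductor-like model of toluene, add 1.1 kcal/mol to the one in the gas phase; the margin on that is 0.7 kcal/mol, the farthest that the span runs from its median; the margin tells how well the one medium's barrier can stand in for the other's, nothing on the continuum model's accuracy; more than half of the median shift is margin here (0.7 kcal/mol of 1.1 kcal/mol): the direction carries to a further step, the size much less so. Worked through for this step, 18.3 kcal/mol plus 1.1 kcal/mol equals 19.4 kcal/mol; computed in the conductor-like model of toluene, the barrier is 18.9 kcal/mol; the gap, 0.5 kcal/mol, lies inside the margin; with nothing added the gap would be 0.6 kcal/mol.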